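`CS[C:4](=[S:3])[O:5][c:8]1ccccc1C1OCCO1>>CS[C:4]([S:3][c:8]1ccccc1C1OCCO1)=[O:5]`

`CS[C:4](=[S:3])[O:5][c:8]1ccccc1-c1ccc(Br)cc1>>CS[C:4]([S:3][c:8]1ccccc1-c1ccc(Br)cc1)=[O:5]`

Read from left to right, both reactions drawn here are of one class: each is a 1,3 shift of an aryl group from oxygen to sulfur in O-aryl thiono compounds.

What stays the same in the 1,3-dioxolan-2-yl member and the 4-bromophenyl member is the reacting core. In each reactant, C4 carries a double bond to S3, a single bond to O5 and a single bond to a sulfur that bears a methyl group. O5 links C4 to C8, a carbon of a benzene ring. In both reactions, C8-S3 forms and C8-O5 breaks. O5-C4 rises to a double bond, and C4-S3 drops to a single bond. The methyl-bearing sulfur stays on C4 throughout.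

The one group that is changed stands on the ring carbon next to C8. It sits on no atom that gains or loses a bond, but on a direct neighbour of one. In the 1,3-dioxolan-2-yl member, this group is a saturated ring of five atoms, three carbons and two oxygens, joined to the benzene ring through the carbon between the two oxygens. In the 4-bromophenyl member, it is a second benzene ring, joined by a single carbon-carbon bond and carrying bromine at the position opposite that link.

Each product is an isomer of its reactant. C8 is now bonded to S3, S3 to C4, and C4 carries a double bond to O5 and keeps its methyl-bearing sulfur.

Electronic energy and the level B3LYP-D3(BJ)/def2-SVP apply to every barrier here; the energies in both media rest on the geometries optimised in the gas phase; a barrier means, for both members, the height above the reactant at its lowest located minimum; two barriers that lie 1.0 kcal/mol or less apart count as too close to call.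

For the 1,3-dioxolan-2-yl member the barrier in the gas phase is 40.7 kcal/mol, for the 4-bromophenyl member it is 40.8 kcal/mol; at 0.1 kcal/mol apart the two are too close to call.

The 1,3-dioxolan-2-yl member comes to a barrier of 40.9 kcal/mol in a conductor-like polarizable continuum model of acetonitrile, the 4-bromophenyl member to one of 42.0 kcal/mol; the gap is 1.1 kcal/mol, and the lower barrier is the 1,3-dioxolan-2-yl member's.

Going from the gas phase to the conductor-like model of acetonitrile, the barrier of the 1,3-dioxolan-2-yl member moves by +0.2 kcal/mol, that of the 4-bromophenyl member by +1.2 kcal/mol; with its sign, as the 4-bromophenyl member's barrier less the 1,3-dioxolan-2-yl member's, the gap reads +0.1 kcal/mol and then +1.1 kcal/mol: a move of 1.0 kcal/mol.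

With 160 pairs of 145 reactions of this class counted, the median size of a barrier's move is 0.3 kcal/mol, that of a gap's move 0.2 kcal/mol; 0.6 kcal/mol or less is the move of eight gaps in ten; taken over the 41 pairs whose gap is called in the gas phase: the same order in the conductor-like model of acetonitrile in 31, the other order in none, too close to call in 10; this pair is among those counted.

Where a further pair of the class comes in, the gap in the conductor-like model of acetonitrile is usually found within 0.6 kcal/mol of the gap in the gas phase; a single barrier moves further, though by less than twice as much: 0.3 kcal/mol in the median against 0.2 kcal/mol; the 0.6 kcal/mol comes from the spread of the gaps' moves and says nothing of the error of the continuum model.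

The gap of this pair moves by 1.0 kcal/mol, which lies beyond the 0.6 kcal/mol that covers eight cases of ten; too close to call in the gas phase, the pair's order is called in the conductor-like model of acetonitrile: the 1,3-dioxolan-2-yl member has the lower barrier.

How often such an estimate holds was counted on some computed cases of the class; for further cases it may hold less often.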